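`[Au+:1]<-1(<-[P:2](C)(C)c2ccccc2)<-[C:5](c2c(nc(SCCCCc3ccccc3)nc2[OH:4])C(F)(F)F)#[C:3]1C`

A: Across this step the pyrimidine ring keeps its trifluoromethyl group and its phenylbutyl chain on sulfur, and C3 keeps its methyl group. Here is the step: `[Au+:1]<-1(<-[P:2](C)(C)c2ccccc2)<-[C:5](c2c(nc(SCCCCc3ccccc3)nc2[OH:4])C(F)(F)F)#[C:3]1C>>[Au:1](<-[P:2](c1ccccc1)(C)C)[c:5]1[c:3]([oH+:4]c2c1c(nc(n2)SCCCCc1ccccc1)C(F)(F)F)C`.

B: The alkyne C5-C3 carries the pyrimidine on C5 and the methyl group on C3, and O4 sits on the ring carbon beside the one bearing C5. What sits on the metal?

A: At the start Au1 holds dimethylphenylphosphine. The whole holds a single positive charge in all, and the counterion was left out.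

B: And what happens in the drawing?

A: By the drawing, C3-O4 forms while Au1-C3 breaks. The new ring is a furan fused to the pyrimidine, with Au1 on C5.

B: What kind of step is that?

A: The step is the attack of an ortho heteroatom on an aryl alkyne bound to gold.

B: O4 still carries its hydrogen after the step, as an oxonium.

A: The origin of both geometries and energies is the neural network potential OrbMol v2.

B: After the step Au1 sits on C5 and P2 alone.

A: This is one step of the cycle, from a complex treated as formed.

B: Take the forecast first.

B: The forecaster was given the drawing, the kind of step, the method and a note on the starting form, and no number. The forecaster pictured cationic gold holding the alkyne side-on, with the phosphine as a good donor that softened the metal only a little and still let it slip towards C5 as O4 attacked C3. It judged the polarisation favourable at C3, where the methyl group stabilised positive charge, while C5 was attached to a strongly electron-poor ring. It reasoned that the nucleophile was weak, however, for O4 sat on a pyrimidine made poorer by the trifluoromethyl group, and with no base to take the proton O4 had to carry a full positive charge. It expected that bending the rigid alkyne into a five-membered endo closure, with O4 approaching at a poor angle, added to a substantial barrier. The new bond from gold to the vinyl carbon was strong and the furan-like ring gained some aromaticity, yet the very acidic oxonium proton was poorly stabilised in the gas phase, so the forecaster took the step as uphill. The forecaster reasoned that an uphill step implied a fairly late saddle point, with C3-O4 well advanced but still long and Au1-C3 stretched towards a nonbonded distance as gold slid onto C5.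

A: Now the calculation, bonds first.

B: What happens at C3-O4?

A: At the transition state C3-O4 is 1.87 Å, after the step 1.55 Å. The guess for C3-O4 in the transition structure, 1.80 Å, turned out 0.07 Å too short.

B: And at Au1-C3?

A: Au1-C3 passes from 2.28 Å before the step to 2.90 Å at the saddle point and to 3.02 Å after the step. On Au1-C3 in the transition state the forecaster gave 2.75 Å, which is 0.15 Å too short.

B: And the gold on C5?

A: At the saddle point Au1-C5 measures 2.10 Å; it is 2.29 Å before the step and 2.08 Å after the step.

B: What about the alkyne itself?

A: C5-C3 is 1.22 Å before the step, 1.29 Å at the saddle point and 1.33 Å after the step.

B: And the angles at C5 and Au1?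

A: Before the step the angle Au1-C5-C3 is 74°, at the saddle point 116°, after the step 124°. The angle P2-Au1-C5 is 178° both at the saddle point and after the step.

B: Give me the energies.

A: OrbMol v2 approximates ωB97M-V/def2-TZVPD, and a small network trained at this level on similar steps corrected its electronic energies.

B: Good, go on.

A: Energies are gas-phase electronic energy, counted from the starting form. This step carries a barrier that comes to 22.0 kcal/mol. A single starting conformer underlies the barrier.

B: And the forecast on that?

A: On the barrier the forecaster said 23.0 kcal/mol, which is 1.0 kcal/mol too high.

B: Where does the final form lie?

A: Counted from the start, the final form is 19.9 kcal/mol higher. On the end minus the start the forecaster gave 9.0 kcal/mol, which is 10.9 kcal/mol too low.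

B: What holds the final form in place?

A: The final form faces a return barrier of 2.1 kcal/mol. One barrier of the step, forward or back, is near the method's error. With zero-point energy the reverse barrier lies under one kcal/mol.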